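Look at the two reactants as they are drawn before you think about any energy. The hydroxy member is `NC(=O)[C:4]([O:9][C:6](=O)O)=[CH2:5]` and the methyl member is `C[C:6](=O)[O:9][C:4](C(N)=O)=[CH2:5]`. In both, C4 carries an amide group, a double bond to the methylene carbon C5, and the oxygen O9. O9 in turn is bonded to the carbonyl carbon C6. What has to happen between reactant and product? Set the hydroxy member out in full: `NC(=O)[C:4]([O:9][C:6](=O)O)=[CH2:5]>>NC(=O)[C:4](=[O:9])[CH2:5][C:6](=O)O`. C5-C6 forms and C6-O9 breaks. C4-O9 rises to a double bond, and C5-C4 drops to a single bond. The four reacting atoms C4, C5, C6 and O9 make up a ring of four at the saddle point.

Where does the one change sit? It sits directly on C6, the atom that gives up one bond and takes on another. In one member C6 bears a hydroxy group, in the other a methyl group. The amide on C4 is the same in both.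

What would you expect from the structures alone? The forecaster pictured C6 at the saddle point as an acyl carbon under attack from C5. The forecaster reasoned that a methyl group gives C6 hardly any stabilisation that would have to be sacrificed. It reasoned that the lone pairs of the hydroxy oxygen donate into the carbonyl group, so that the reactant would be stabilised and C6 would be a poorer electrophile. The forecaster thought that part of this stabilisation would be given up at the saddle point. The methyl member was therefore expected to have the lower barrier, with a moderate gap between the two.

Now you need energies, and a convention for them: unless something else is named, an energy here is an electronic energy at B3LYP-D3/TZVP in the gas phase, and a barrier is counted from the reactant as the data set optimised it on its own. The energies are the RGD1 data set's own, at B3LYP-D3/TZVP; the set assigned each saddle point to its reaction with a trained classifier and reports no path followed from any of them at a DFT level; bond orders and charges are ours, at B3LYP-D3(BJ)/def2-SVP on the data set's geometries. On the two barriers: the blind forecast that the methyl member would have the lower barrier holds: the barrier in electronic energy at B3LYP-D3/TZVP in the gas phase (above the reactant as the data set optimised it on its own) for the hydroxy member, 54.3 kcal/mol, is higher than that for the methyl member, 43.8 kcal/mol. The calculation gives the difference directly: the barrier in electronic energy at B3LYP-D3/TZVP in the gas phase (above the reactant as the data set optimised it on its own) of the hydroxy member lies 10.5 kcal/mol above that of the methyl member. On the size of that gap: the blind forecast of 4.0 kcal/mol for the gap by which the methyl member would lie below the other, both barriers taken in electronic energy at B3LYP-D3/TZVP in the gas phase (above the reactant as the data set optimised it on its own), came out 6.5 kcal/mol too small.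

Next, look at each saddle point. The group stands on C6. The bond to ask about next is C6-O9, the one that breaks. A word on the measure: bond orders are Wiberg bond orders in the IAO basis, at B3LYP-D3(BJ)/def2-SVP on the data set's geometries. On how far that bond has changed, the calculation gives this comparison: the share of its change in bond order that C6-O9 has made at the transition state of the methyl member, 62%, is larger than that at the transition state of the hydroxy member, 51%. And the forming bond C5-C6? There the calculation finds that the share of its change in bond order that C5-C6 has made at the transition state of the methyl member, 37%, and that at the transition state of the hydroxy member, 40%, are about the same. Within the methyl member, at the transition state of the methyl member, C6-O9 is further along than C5-C6. On the position of the saddle point, the transition state is central in both members. For the length of the forming bond the calculation finds that C5-C6 at the transition state of the hydroxy member, 2.06 Å, is shorter than that bond at the transition state of the methyl member, 2.15 Å. On the two product sides, the calculation finds that the reaction energy in electronic energy at B3LYP-D3/TZVP in the gas phase (between the molecules of the two sides, each as the data set optimised it on its own) for the methyl member, -5.8 kcal/mol, is higher than that for the hydroxy member, -13.7 kcal/mol. And the length of the breaking bond at the transition state?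

In this pair the lower barrier in electronic energy at B3LYP-D3/TZVP in the gas phase goes with the longer C6-O9 distance at the transition state.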